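Read the reaction off the drawing, `C/[CH:2]=[CH:8]\[C:1](N)=[CH:9]\C>>C[C@H:2]1[CH:8]=[C:1](N)[C@H:9]1C`, and ask what sits on the reacting atoms: C2 and C9 each carry a methyl group and a hydrogen, C8 carries a hydrogen, and C1 carries an amino group. A carbon-carbon bond forms, a carbon-carbon single bond becomes a double bond and two carbon-carbon double bonds become single bonds: this pattern the step shares with the other members of its class, steps that start from one molecule, all from a public data set, all recomputed alike. Of a structure only the changing bonds, and which of them have an atom in common, decide on membership; 10 non-hydrogen atoms is the largest member's size. What is the starting molecule? You have an open chain of six carbons with two carbon-carbon double bonds, C8-C2 and C1-C9, joined through the single bond C1-C8: a conjugated diene with the amino group on an inner carbon, and with C2 and C9 as its two ends. Where does the new bond go? It links those two ends: C9-C2 forms. And what becomes of the chain between them? C1-C9 drops to a single bond, C8-C2 drops to a single bond, and C1-C8 rises to a double bond. What is new in the product, `C[C@@H:9]1[C:1](N)=[CH:8][C@@H:2]1C`? A cyclobutene ring: C2 and C9 are now saturated ring carbons, each with its methyl group and hydrogen, and the ring's double bond joins C8, with its hydrogen, to C1, with the amino group. The drawing also gives C2 and C9 a fixed configuration in the product. On geometries from B3LYP-D3(BJ)/def2-SVP throughout: electronic energies in the gas phase, with barriers from the minimum at the reactant end of the path. At B3LYP-D3(BJ)/def2-SVP this step's barrier is 42.8 kcal/mol, at ωB97M-V/def2-TZVP 43.9 kcal/mol: a move by +1.1 kcal/mol. Its class, 388 steps computed alike, has a median of +1.2 kcal/mol for that change, with eight of ten from -0.1 kcal/mol to +2.5 kcal/mol: this step lies inside that span. A median move of +1.2 kcal/mol is less than the scatter around it: the allowance counts for more than the median; what carries over to a next step computed alike is the barrier at B3LYP-D3(BJ)/def2-SVP plus the class's median, with an allowance of 1.3 kcal/mol, as an estimate of the barrier at ωB97M-V/def2-TZVP: the sum lay that near in eight of ten or more of the steps counted. With nothing added this step's barriers at B3LYP-D3(BJ)/def2-SVP and at ωB97M-V/def2-TZVP lie 1.1 kcal/mol apart; the sum with the median, 44.0 kcal/mol, is 0.1 kcal/mol off, within the allowance. This step is one of the 388 steps counted.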